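`COC(=O)C[S@@:9]([CH2:1][CH:5]=[CH2:8])=[O:7]`

Let us begin with what sits around sulfur in the drawing. S9 carries the oxygen O7, an allyl chain attached through C1, and a methylene that leads on to a methyl ester. Along the allyl chain, C5 is the middle carbon and C8 is the bare alkene end.

Here is the step we want on the board: `COC(=O)C[S@@:9]([CH2:1][CH:5]=[CH2:8])=[O:7]>>COC(=O)C[S:9][O:7][CH2:8][CH:5]=[CH2:1]`.

The step drawn here, read from left to right, is a [2,3]-sigmatropic rearrangement of an allylic sulfoxide or selenoxide (the Mislow-Evans type).

Reading from left to right, C8-O7 forms and C1-S9 breaks. C5-C1 rises to a double bond, C8-C5 drops to a single bond, and S9-O7 drops to a single bond. At the transition state the reacting atoms S9, C1, C5, C8 and O7 form a ring of five atoms.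

What should this cost? The forecaster reasoned that the forming carbon-oxygen bond would offset the breaking carbon-sulfur bond throughout. The forecaster thought that the ester group would lie outside the reacting ring and would act through induction. It reasoned that the ester would make O7 less nucleophilic and slightly weaken the sulfur-carbon bonds. These two effects should roughly cancel, so the barrier should sit close to that of a plain alkyl allyl sulfoxide. For the overall step the forecaster argued that a sulfur-oxygen bond with partial double-bond character would give way to a weaker single one. A carbon-oxygen single bond would replace a carbon-sulfur bond, and the product should lie above the reactant.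

Now the climb itself. The setting, unless another is named: electronic energy, ωB97M-V/def2-TZVP//B3LYP-D3(BJ)/def2-SVP, the gas phase, with a barrier measured from the reactant at its lowest located minimum. The calculation arrives at a barrier of 27.2 kcal/mol in electronic energy above the reactant at its lowest located minimum at ωB97M-V/def2-TZVP//B3LYP-D3(BJ)/def2-SVP in the gas phase.

The blind forecast of 22.0 kcal/mol for the barrier in electronic energy above the reactant at its lowest located minimum at ωB97M-V/def2-TZVP//B3LYP-D3(BJ)/def2-SVP in the gas phase lies 5.2 kcal/mol under the calculated value.

Zero-point energy is the vibrational energy that every molecule keeps even in its lowest vibrational state. With that term included, we write down a barrier of 26.3 kcal/mol in electronic energy with zero-point energy above the reactant at its lowest located minimum at ωB97M-V/def2-TZVP//B3LYP-D3(BJ)/def2-SVP in the gas phase. At B3LYP-D3(BJ)/def2-SVP in the gas phase, electronic energy with zero-point energy in place of electronic energy moves the barrier, counted from the reactant at its lowest located minimum, by 0.9 kcal/mol: the two values count as about the same.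

Enthalpy is next, and there we have a barrier of 26.0 kcal/mol in enthalpy above the reactant at its lowest located minimum at ωB97M-V/def2-TZVP//B3LYP-D3(BJ)/def2-SVP in the gas phase. At B3LYP-D3(BJ)/def2-SVP in the gas phase, enthalpy in place of electronic energy lowers the barrier, counted from the reactant at its lowest located minimum, by 1.2 kcal/mol.

Free energy follows on the board, with a barrier of 26.3 kcal/mol in free energy (harmonic, 1 atm) above the reactant at its lowest located minimum at ωB97M-V/def2-TZVP//B3LYP-D3(BJ)/def2-SVP in the gas phase. Treating the low modes after Grimme brings a barrier of 26.5 kcal/mol in free energy (low modes after Grimme, 1 atm) above the reactant at its lowest located minimum at ωB97M-V/def2-TZVP//B3LYP-D3(BJ)/def2-SVP in the gas phase. Moving to the other standard state, we have a barrier of 26.3 kcal/mol in free energy (harmonic, 1 M) above the reactant at its lowest located minimum at ωB97M-V/def2-TZVP//B3LYP-D3(BJ)/def2-SVP in the gas phase and a barrier of 26.5 kcal/mol in free energy (low modes after Grimme, 1 M) above the reactant at its lowest located minimum at ωB97M-V/def2-TZVP//B3LYP-D3(BJ)/def2-SVP in the gas phase.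

Where else can the count start? The path has a starting minimum of its own, and it carries a barrier of 26.2 kcal/mol in electronic energy above the minimum at the reactant end of the path at ωB97M-V/def2-TZVP//B3LYP-D3(BJ)/def2-SVP in the gas phase.

So where does the step lead? The path closes with a 0.8 kcal/mol reaction energy in electronic energy between the minima at the two ends of the path at ωB97M-V/def2-TZVP//B3LYP-D3(BJ)/def2-SVP in the gas phase. Its two ends also carry a -8.8 kcal/mol reaction energy in electronic energy between the minima at the two ends of the path at B3LYP-D3(BJ)/def2-SVP in the gas phase. We add a 1.8 kcal/mol reaction energy in electronic energy between the reactant and the product, each at its lowest located minimum at ωB97M-V/def2-TZVP//B3LYP-D3(BJ)/def2-SVP in the gas phase.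

The blind forecast of 5.0 kcal/mol for the reaction energy in electronic energy between the reactant and the product, each at its lowest located minimum at ωB97M-V/def2-TZVP//B3LYP-D3(BJ)/def2-SVP in the gas phase lies 3.2 kcal/mol over the calculated value.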